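Notes to self, one step, one saddle point. In `CC(=O)[C:4]#[N+:8][S-:1]` C4 carries the acetyl group and is triple-bonded to N8, and N8 in turn carries S1, the end of a three-atom chain. As drawn, N8 has a formal plus charge and S1 a formal minus charge. In `COC(=O)[C:9]#[C:2]C(F)(F)F` C9 carries the methyl ester group, C2 carries the trifluoromethyl group, and a triple bond joins the two carbons. The alkyne has two different ends, and the chain has two different ends, C4 and S1, so the question is which end meets which. The product as drawn answers it: `COC(=O)[c:9]1[c:4](C(C)=O)[n:8][s:1][c:2]1C(F)(F)F`. Walk round its ring: S1, N8, C4, C9, C2, and back to S1. That is five ring atoms: three carbons, one nitrogen and one sulfur. C4-C9 is a new bond and S1-C2 is a new bond, so C4 has met the ester-bearing carbon and S1 the carbon with the trifluoromethyl group. Those are the two bonds that form; nothing breaks as drawn, and no hydrogen moves. C4-N8 and C9-C2, both triple in the reactants, are ring bonds in the product. The formal charges on N8 and S1 are gone from the drawing. All three substituents stay where they were, outside the ring: acetyl on C4, ester on C9, trifluoromethyl on C2.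

Each number in a solvent rests on single points at the gas-phase geometries, in electronic energy at B3LYP-D3(BJ)/def2-SVP, and is set against the gas phase; the barrier is counted from the complex of the two partners; up to 0.5 kcal/mol counts as about the same. The chain ends C4 and S1 and the alkyne carbons C9 and C2 are the atoms to keep in view. The calculation gives a barrier of 9.3 kcal/mol in the gas phase. In the product the acetyl group on C4 and the ester group on C9 stand on neighbouring ring carbons. Acetonitrile lowers the barrier by 1.3 kcal/mol in the conductor-like model and lowers it by 0.9 kcal/mol in SMD. N8 sits between C4 and S1 in the chain and in the ring alike, and it forms no new bond. Toluene lowers the barrier by 0.7 kcal/mol in the conductor-like model and lowers it by 0.3 kcal/mol in SMD: the second counts as about the same as in the gas phase. C2, with its trifluoromethyl group, is the ring neighbour of S1 in the product. In the conductor-like model the barrier comes out 0.6 kcal/mol lower in acetonitrile than in toluene. The methyl of the ester and the methyl of the acetyl group take no part in the bond changes. By charge is meant the IAO charge. The labelled atoms are S1, N8 and C4 of the chain and C9 and C2 of the alkyne: C4-C9 and S1-C2 are the new bonds at them, and C4-N8 and C9-C2 go from triple bonds as drawn to bonds of the ring. At the transition state the labelled atoms bear 0.30 e more charge, signs aside, than at the reactant end of the path. In every 100 steps computed alike whose labelled atoms bear over 0.10 e more charge, signs aside, at the transition state, acetonitrile in the conductor-like model lowers the barrier in 64, raises it in 15 and leaves it about the same in 21: this step belongs to the 64 with the lower barrier; in SMD acetonitrile lowers this step's barrier.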